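I start with what the drawings give me. The 4-acetylphenyl member is `CC(=O)c1ccc(-[c:5]2[n:1][n:7][n:8](C)[n:4]2)cc1`. The propyl member is `CCC[c:5]1[n:1][n:7][n:8](C)[n:4]1`. Both are five-membered rings of one carbon and four nitrogens. A methyl group sits on N8 in both. The varied group sits on C5. That is the one difference.

Now the step. I write it for the 4-acetylphenyl member: `CC(=O)c1ccc(-[c:5]2[n:1][n:7][n:8](C)[n:4]2)cc1>>CC(=O)c1ccc([C:5]#[N+:4][N-:8]C)cc1.[N:1]#[N:7]`. The propyl member has its own version: `CCC[c:5]1[n:1][n:7][n:8](C)[n:4]1>>CCC[C:5]#[N+:4][N-:8]C.[N:1]#[N:7]`. C5-N1 breaks. N8-N7 breaks. N1 and N7 leave as dinitrogen. C5, N4 and N8 remain joined in `C[N-:8][N+:4]#[C:5]c1ccc(C(C)=O)cc1` and in `CCC[C:5]#[N+:4][N-:8]C`. I note where the change stands: directly on C5, an atom that loses a bond.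

What would one expect from that? The forecaster reasoned that the group on C5 would act through the dipole forming at C5, N4 and N8. It reasoned that an aryl group would conjugate with that dipole and spread the negative charge at the carbon end. The forecaster expected the para acetyl group to draw that charge further into the carbonyl. The forecaster judged that the conjugation of the aryl group with the ring in the reactant would be weaker than this stabilization. It thought a propyl group would do little for a carbon gaining negative charge. The forecaster expected the 4-acetylphenyl member to have the lower barrier and guessed a size for the gap.

Unless something else is named, an energy here is an electronic energy at ωB97M-V/def2-TZVP on geometries from B3LYP-D3(BJ)/def2-SVP in the gas phase, and a barrier is counted from the minimum at the reactant end of the path. The blind forecast that the 4-acetylphenyl member would have the lower barrier does not hold: the barrier in electronic energy above the minimum at the reactant end of the path at ωB97M-V/def2-TZVP//B3LYP-D3(BJ)/def2-SVP in the gas phase for the propyl member, 50.7 kcal/mol, is lower than that for the 4-acetylphenyl member, 52.2 kcal/mol. On the size of the gap, the blind forecast of 3.0 kcal/mol for the gap by which the 4-acetylphenyl member would lie below the other, both barriers taken in electronic energy above the minimum at the reactant end of the path at ωB97M-V/def2-TZVP//B3LYP-D3(BJ)/def2-SVP in the gas phase, came out 4.5 kcal/mol too large. Member against member, the barrier in electronic energy above the minimum at the reactant end of the path at ωB97M-V/def2-TZVP//B3LYP-D3(BJ)/def2-SVP in the gas phase of the 4-acetylphenyl member lies 1.5 kcal/mol above that of the propyl member.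

Now I go to the transition states. The change stands on C5. The bond to ask about is C5-N1, and then N8-N7. I need one definition for that. By bond order is meant the Wiberg bond order in the IAO basis, at B3LYP-D3(BJ)/def2-SVP. The two members are about the same in the C5-N1 distance, the mean share of their change in bond order that the two breaking bonds have made and the synchronicity, all at the transition state. What is left for me is N8-N7, the bond at the nitrogen with the methyl group. N8-N7 at the transition state of the propyl member, 2.13 Å, is shorter than that bond at the transition state of the 4-acetylphenyl member, 2.19 Å.

I place both saddle points on the path. The transition state is late in both members. Where does each step end? The reaction energy in electronic energy between the minima at the two ends of the path at ωB97M-V/def2-TZVP//B3LYP-D3(BJ)/def2-SVP in the gas phase for the propyl member, 25.8 kcal/mol, is lower than that for the 4-acetylphenyl member, 28.2 kcal/mol.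

One pair of barriers remains. The propyl member has a barrier for the propyl member of 43.9 kcal/mol in electronic energy above the minimum at the reactant end of the path at B3LYP-D3(BJ)/def2-SVP in the gas phase. The 4-acetylphenyl member has a barrier for the 4-acetylphenyl member of 43.9 kcal/mol in electronic energy above the minimum at the reactant end of the path at B3LYP-D3(BJ)/def2-SVP in the gas phase.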